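Study notes on this one. The forecaster had the structures and the list of changing bonds to look at, and it had none of the calculation's numbers.

The reaction as drawn: `[C:7]([C@H](c1c2ccccc2[nH]c1)N1C(=O)C(=CC1=O)c1ccccc1)(=O)[O-:5].c1(ccc(cc1)F)[CH2:9][Br:2]>>c1cccc2c1c([C@H](N1C(C(c3ccccc3)=CC1=O)=O)[C:7]([O:5][CH2:9]c1ccc(F)cc1)=O)c[nH]2.[Br-:2]`

The drawing shows a halide displacement at carbon by a carboxylate.

Reading the structures: the substrate's alpha carbon bears three groups besides its hydrogen, namely the carboxylate, an indole ring, and the nitrogen of a five-membered imide ring with a phenyl group on it. In the carboxylate, O5 is bonded to C7 and carries the formal negative charge. In the fluorobenzyl bromide, C9 is bonded to Br2 and to a benzene ring with fluorine para to C9. O5-C9 forms and C9-Br2 breaks. In the products, O5 is bonded to both C7 and C9, and bromide stands alone as an anion.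

Now the forecast. The forecaster pictured O5 attacking C9 from the rear. It reasoned that the carboxylate should be strongly nucleophilic. The forecaster thought the ring on C9 would lower the barrier by conjugating with the p-type orbital at C9. The forecaster thought the imide nitrogen and the indolyl group would make the carboxylate less basic and raise the barrier slightly. It also reasoned that some attraction between the reactants would have to be given up to reach a collinear geometry. From these effects it guessed a value for the barrier.

For the geometry, the forecaster reasoned that forming a neutral ester and a diffuse bromide ion should make the step clearly exothermic and the transition state early to balanced. It expected a moderate stretch of C9-Br2. It expected O5-C9 to be clearly longer at the saddle point than in the product. The forecaster assumed that a benzylic transition state would be somewhat loose, with both bonds fairly long.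

On to the calculation. OrbMol v2 (a neural network potential) supplied both energies and geometries. Gas-phase electronic energy is meant, counted from the complex of the two partners, except where stated. The step comes with a barrier of 15.4 kcal/mol. The blind forecast of 11.0 kcal/mol for the barrier lies 4.4 kcal/mol under the calculated value. The barrier rests on a single starting conformer.

Next, the saddle point itself. GFN2-xTB gave both the charges and the Wiberg bond orders. The calculation gives an O5-C9 bond order of 0.30 at the saddle point, a C9-Br2 bond order of 0.46 and a C7-O5 bond order of 1.40. The substrate has given up charge at the saddle point, and the fluorobenzyl bromide has taken up charge at the transition state.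

Now the lengths, with the breaking bond up for review here: the optimised structures have C9-Br2 measuring 1.99 Å at the path's start and C9-Br2 at 2.52 Å at the saddle point. The forecast of 2.33 Å for C9-Br2 is 0.19 Å shorter than the calculated value. For the new bond, the computed values are O5-C9 at 1.46 Å at the product end and O5-C9 at 2.03 Å at the saddle point. The guess of 2.05 Å for O5-C9 is 0.02 Å longer than the calculated value. The potential imitates ωB97M-V with def2-TZVPD.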